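Start with the groups in the drawing: `CN(C)C(=O)[C@@H]1C[C@@H:8]2[CH:2]=[CH:4][C@H:9]1[C:5](=O)[O:7]2>>O=[C:5]=[O:7].CN(C)C(=O)[C@@H]1C[CH:8]=[CH:2][CH:4]=[CH:9]1`. The carbonyl carbon C5 is bonded to C9 and to the ring oxygen O7, and O7 is bonded to C8. C8 and C9 each carry one end of the double bond between C2 and C4. The dimethylamide group sits on the ring carbon next to C9, and a methylene carbon links that ring carbon to C8.

The step drawn here, read from left to right, is a retro-Diels-Alder loss of carbon dioxide from the bicyclic adduct of a 2-pyrone and an alkene.

C9-C5 and C8-O7 break. C2-C8, C9-C4 and C5-O7 rise to double bonds, and C4-C2 drops to a single bond.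

The forecaster reasoned that the lactone was forced into a geometry it would not adopt freely. It reasoned that escaping that geometry, forming carbon dioxide and gaining a conjugated diene would all push the reaction downhill. The forecaster judged that the dimethylamide group would stand outside the bond changes and give the new diene little help. From the structures one would therefore expect a clearly exothermic step. The forecaster thought that the barrier should suit a step that runs at moderately raised temperature.

The level is ωB97M-V/def2-TZVP//B3LYP-D3(BJ)/def2-SVP in the gas phase and the energies are given in electronic energy, unless something else is named; a barrier is counted from the reactant at its lowest located minimum. For this loss of carbon dioxide the calculation finds a barrier in electronic energy above the reactant at its lowest located minimum at ωB97M-V/def2-TZVP//B3LYP-D3(BJ)/def2-SVP in the gas phase that comes to 37.0 kcal/mol. The blind forecast of 31.0 kcal/mol for the barrier in electronic energy above the reactant at its lowest located minimum at ωB97M-V/def2-TZVP//B3LYP-D3(BJ)/def2-SVP in the gas phase lies 6.0 kcal/mol under the calculated value.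

A second starting point is the minimum that the path itself reaches at its reactant end. Counted from there, the path has a barrier in electronic energy above the minimum at the reactant end of the path at ωB97M-V/def2-TZVP//B3LYP-D3(BJ)/def2-SVP in the gas phase that comes to 37.0 kcal/mol.

Now keep the structures and change the method. The barrier in electronic energy above the reactant at its lowest located minimum in the gas phase, always with the saddle point and the minima on both sides as optimised at B3LYP-D3(BJ)/def2-SVP, comes to 30.1 kcal/mol at B3LYP-D3(BJ)/def2-SVP, 29.5 kcal/mol at B3LYP-D3(BJ)/6-31G(d), 27.5 kcal/mol at B3LYP-D3(BJ)/def2-TZVP, 37.1 kcal/mol at M06-2X/6-311+G(d,p) and 37.0 kcal/mol at ωB97M-V/def2-TZVP. Take the changes one at a time, beginning with a swap of basis set. Going from B3LYP-D3(BJ)/def2-SVP to B3LYP-D3(BJ)/6-31G(d)//B3LYP-D3(BJ)/def2-SVP, in electronic energy in the gas phase, moves the barrier, counted from the reactant at its lowest located minimum, by 0.6 kcal/mol, which counts as about the same. A second swap of basis set comes next. Going from B3LYP-D3(BJ)/def2-SVP to B3LYP-D3(BJ)/def2-TZVP//B3LYP-D3(BJ)/def2-SVP, in electronic energy in the gas phase, lowers the barrier, counted from the reactant at its lowest located minimum, by 2.6 kcal/mol. Changing both functional and basis set is the last comparison. Going from B3LYP-D3(BJ)/def2-SVP to M06-2X/6-311+G(d,p)//B3LYP-D3(BJ)/def2-SVP, in electronic energy in the gas phase, raises the barrier, counted from the reactant at its lowest located minimum, by 7.0 kcal/mol.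

That leaves where the step leads. The path ends on a reaction energy of -2.8 kcal/mol in electronic energy between the minima at the two ends of the path at ωB97M-V/def2-TZVP//B3LYP-D3(BJ)/def2-SVP in the gas phase. The path also has a reaction energy of -5.6 kcal/mol in electronic energy between the minima at the two ends of the path at B3LYP-D3(BJ)/def2-SVP in the gas phase. The step has a reaction energy of 0.2 kcal/mol in electronic energy between the separate, relaxed molecules of the two sides at ωB97M-V/def2-TZVP//B3LYP-D3(BJ)/def2-SVP in the gas phase. The blind forecast of -18.0 kcal/mol for the reaction energy in electronic energy between the separate, relaxed molecules of the two sides at ωB97M-V/def2-TZVP//B3LYP-D3(BJ)/def2-SVP in the gas phase lies 18.2 kcal/mol under the calculated value.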